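Note to self: read the structures before touching any numbers. What the forecaster could see: the structures, the bonds that change, and what was asked. What it could not see: any number of the calculation.

The step as drawn: `C/[CH:3]=[CH:9]/[CH:4]=[CH:6]/Cl.CCOC(=O)C[CH:8]=[O:7]>>CCOC(=O)C[C@@H:8]1[C@H:6](Cl)[CH:4]=[CH:9][C@H:3](C)[O:7]1`. The step drawn here, read from left to right, is a hetero-Diels-Alder reaction of a diene with a heterodienophile. Partner A is `C/[CH:3]=[CH:9]/[CH:4]=[CH:6]/Cl`, which bears C3, C4, C6 and C9, and partner B is `CCOC(=O)C[CH:8]=[O:7]`, which bears O7 and C8.

Reading partner A off the drawing: C3 carries the methyl group, C6 carries the chlorine, and the chain runs C3, C9, C4, C6, with double bonds between C3 and C9 and between C4 and C6. Partner B has an aldehyde group, C8 double-bonded to O7, and a methylene on C8 leads to the ethyl ester group. C3 and C6 are the two ends of the chain, and C8 and O7 are the two atoms of the carbonyl, so each end of the chain meets one carbonyl atom. Two bonds form, C6-C8 and C3-O7, and the product holds a six-membered ring of O7, C3, C9, C4, C6 and C8. In the drawn product C4-C9 rises to a double bond, while C6-C4, C9-C3 and C8-O7 each drop to a single bond.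

The forecaster reasoned that an aldehyde carbonyl was a poor partner for a diene carrying only a methyl and a chlorine. It thought that neither substituent activated the diene strongly. It judged that the ester group stood out of conjugation with the reacting carbonyl. From there the forecaster inferred a figure for the enthalpy barrier. For the geometry the forecaster reasoned that C8 was the electrophilic end, and it expected the C6-C8 bond to develop more fully. The forecaster argued that oxygen was the nucleophilic end and that the carbon-oxygen bond would be the weaker and longer one. It guessed a separate length for each of the two forming bonds. The forecaster reasoned that a modestly exothermic step with both forming bonds still stretched should have a central transition state roughly midway between reactants and product.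

Now the calculation. Along the path the bonds change in one stage. The saddle point comes with a single imaginary frequency of 556i cm-1. Which bonds carry that motion? Of the stretching of the two forming bonds in the imaginary mode, C6-C8 makes up 67%, and of the stretching of the two forming bonds in the imaginary mode, C3-O7 makes up 33%.

How long are the two contacts? The yardsticks are C6-C8 at 1.54 Å at the product end of the path and C3-O7 at 1.43 Å. The saddle point has C6-C8 at 2.02 Å at the transition state. The forecast of 2.10 Å for C6-C8 is 0.08 Å longer than the calculated value and counts as a hit. Over on the carbon-oxygen contact, the optimised structure shows C3-O7 at 2.02 Å. The forecast of 2.35 Å for C3-O7 is 0.33 Å longer than the calculated value.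

Bond orders next, charges after them. Bond orders are Wiberg bond orders in the IAO basis and charges are IAO charges, at B3LYP-D3(BJ)/def2-SVP. The forming bonds show a C6-C8 bond order of 0.48 at the transition state and a C3-O7 bond order of 0.36. What about the bonds already present? Along the chain of partner A the saddle point has a C4-C9 bond order of 1.46, a C6-C4 bond order of 1.34 and a C9-C3 bond order of 1.40. The carbonyl shows a C8-O7 bond order of 1.41. C6-C8 stands at 49% of its change in bond order, and C3-O7 stands at 38% of its change in bond order. The two forming bonds have made 43% of their change in bond order on average. The blind forecast that the transition state would be central holds: this is a central transition state.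

How much charge crosses between the partners? Partner A has given up 0.20 e of charge at the transition state, and partner B has taken up 0.20 e of charge at the transition state. On the carbonyl, the path starts with C8 with a charge of 0.27 e at the reactant end of the path and O7 with a charge of -0.38 e. The saddle point has C8 with a charge of 0.17 e at the transition state and O7 with a charge of -0.46 e. At the methyl end of the chain there is C3 with a charge of -0.09 e at the reactant end of the path, then C3 with a charge of 0.04 e at the transition state. At the chlorine end there is C6 with a charge of -0.17 e at the reactant end of the path, then C6 with a charge of -0.17 e at the transition state.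

Energies now. What follows is enthalpy at ωB97X-D/def2-TZVP on geometries from B3LYP-D3(BJ)/def2-SVP in the gas phase, with each barrier counted from the separated molecules, wherever nothing else is named. The transition state computed for this step is the endo one. For the whole step the calculation has a reaction energy of -24.1 kcal/mol between the separate, relaxed molecules of the two sides, in enthalpy at ωB97X-D/def2-TZVP//B3LYP-D3(BJ)/def2-SVP in the gas phase. What does it cost to bend the two partners into their saddle-point shapes? The electronic distortion energy of partner B at B3LYP-D3(BJ)/def2-SVP in the gas phase, 15.1 kcal/mol, is smaller than that of partner A, 28.4 kcal/mol. The 28.4 kcal/mol of electronic energy to distort partner A, the 15.1 kcal/mol of electronic energy to distort partner B and the electronic interaction energy of -28.8 kcal/mol between them add up to the barrier of 14.7 kcal/mol in electronic energy above the separated molecules at B3LYP-D3(BJ)/def2-SVP in the gas phase.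

And with a surrounding medium? The barrier, counted from the separated molecules, rises by 1.7 kcal/mol on the way from the gas phase into the SMD (solvation model based on density) continuum model of toluene, at B3LYP-D3(BJ)/def2-SVP, in electronic energy. The barrier, counted from the separated molecules, rises by 2.2 kcal/mol on the way from the gas phase into the SMD (solvation model based on density) continuum model of acetonitrile, at B3LYP-D3(BJ)/def2-SVP, in electronic energy.

Then the height of the saddle point itself. Keeping the structures of the saddle point and of the minima on both sides as B3LYP-D3(BJ)/def2-SVP gave them, the barrier in enthalpy above the separated molecules in the gas phase is 15.8 kcal/mol at B3LYP-D3(BJ)/def2-SVP, 16.5 kcal/mol at B3LYP-D3(BJ)/6-31G(d), 22.4 kcal/mol at M06-2X/def2-TZVP, 21.9 kcal/mol at ωB97M-V/def2-TZVP and 25.0 kcal/mol at ωB97X-D/def2-TZVP. The blind forecast of 26.0 kcal/mol for the barrier in enthalpy above the separated molecules at ωB97X-D/def2-TZVP//B3LYP-D3(BJ)/def2-SVP in the gas phase lies 1.0 kcal/mol over the calculated value and counts as a hit.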